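`o1[cH:8][cH:9][cH:4][cH:7]1.C/[CH:3]=[CH:2]/[N+](=O)[O-]`

Six atoms carry the whole event: C8, C9, C4 and C7 of the furan `c1ccoc1`, and C3 and C2 of the nitroalkene `C/C=C/[N+](=O)[O-]`. Written with labels, the step is `o1[cH:8][cH:9][cH:4][cH:7]1.C/[CH:3]=[CH:2]/[N+](=O)[O-]>>C[C@@H:3]1[C@@H:8]2O[C@@H:7]([CH:4]=[CH:9]2)[C@H:2]1[N+](=O)[O-]`. C8 and C7 are the two carbons next to the ring oxygen. C3 bears the methyl group and C2 the nitro group. Two new bonds form, C8-C3 and C7-C2. C8-C9 drops to a single bond, C4-C7 drops to a single bond, C3-C2 drops to a single bond, and C9-C4 rises to a double bond. The product `C[C@H]1[C@H]([N+](=O)[O-])[C@@H]2C=C[C@H]1O2` is a bicycle with the oxygen as its bridge, and the saddle point located here is the endo one.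

How high is the hill between the two loose molecules and that saddle point? And which of the several numbers that go by the name of barrier is meant? A convention is needed before any value: barriers are counted from the separated molecules; unless something else is named they are given in electronic energy, in the gas phase, at ωB97M-V/def2-TZVP//B3LYP-D3(BJ)/def2-SVP.

On that footing the calculation finds an 18.2 kcal/mol barrier in electronic energy above the separated molecules at ωB97M-V/def2-TZVP//B3LYP-D3(BJ)/def2-SVP in the gas phase. This is the bare figure, and the corrections come on top of it one by one. With the vibrational ground level included, the same saddle point shows a 19.8 kcal/mol barrier in electronic energy with zero-point energy above the separated molecules at ωB97M-V/def2-TZVP//B3LYP-D3(BJ)/def2-SVP in the gas phase. As for the thermal step, going from electronic energy to enthalpy at B3LYP-D3(BJ)/def2-SVP in the gas phase moves the barrier, counted from the separated molecules, by 0.8 kcal/mol, which counts as about the same. The next kind is the one that a rate depends on, and here going from electronic energy to free energy (harmonic, 1 atm) at B3LYP-D3(BJ)/def2-SVP in the gas phase raises the barrier, counted from the separated molecules, by 14.6 kcal/mol. With the softest vibrations handled separately, the computed value is a 33.0 kcal/mol barrier in free energy (low modes after Grimme, 1 atm) above the separated molecules at ωB97M-V/def2-TZVP//B3LYP-D3(BJ)/def2-SVP in the gas phase.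

A free energy also carries a standard state. It is the agreed concentration or pressure at which every species is taken to be present, and for dissolved species the usual choice is a fixed molar concentration in place of a fixed gas pressure. On the molar footing the climb comes out as a 31.1 kcal/mol barrier in free energy (low modes after Grimme, 1 M) above the separated molecules at ωB97M-V/def2-TZVP//B3LYP-D3(BJ)/def2-SVP in the gas phase.

What do other methods make of the very same geometries? Side by side, with the saddle point and the minima on both sides kept as optimised at B3LYP-D3(BJ)/def2-SVP, the barrier in electronic energy above the separated molecules in the gas phase comes to 14.5 kcal/mol at B3LYP-D3(BJ)/def2-SVP, 18.4 kcal/mol at B3LYP-D3(BJ)/def2-TZVP, 14.0 kcal/mol at PBE0-D3(BJ)/def2-TZVP, 17.8 kcal/mol at ωB97X-D/6-311+G(d,p) and 18.2 kcal/mol at ωB97M-V/def2-TZVP. Each can also be set against the method that produced the geometries. For the basis set alone, in electronic energy in the gas phase, the change from B3LYP-D3(BJ)/def2-SVP to B3LYP-D3(BJ)/def2-TZVP//B3LYP-D3(BJ)/def2-SVP raises the barrier, counted from the separated molecules, by 3.9 kcal/mol. With another hybrid functional, in electronic energy in the gas phase, the change from B3LYP-D3(BJ)/def2-SVP to PBE0-D3(BJ)/def2-TZVP//B3LYP-D3(BJ)/def2-SVP moves the barrier, counted from the separated molecules, by 0.5 kcal/mol, which counts as about the same. For the remaining range-separated method, in electronic energy in the gas phase, the change from B3LYP-D3(BJ)/def2-SVP to ωB97X-D/6-311+G(d,p)//B3LYP-D3(BJ)/def2-SVP raises the barrier, counted from the separated molecules, by 3.4 kcal/mol.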